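`C[C:9]1=[CH:13][CH:2]=[C:4]([N+](=O)[O-])[CH2:3][CH2:10]1.Cl[C:12]#[CH:7]`

H3-C7 and H10-C12 have to form, H3-C3 and C10-H10 have to break, and we write them up beside the reaction as drawn, `C[C:9]1=[CH:13][CH:2]=[C:4]([N+](=O)[O-])[CH2:3][CH2:10]1.Cl[C:12]#[CH:7]>>C[c:9]1[cH:13][cH:2][c:4]([N+](=O)[O-])[cH:3][cH:10]1.Cl[CH:12]=[CH2:7]`. As drawn, from left to right, this step is a transfer of two hydrogens from a cyclohexadiene to an alkyne, drawn as one step.

`C[C:9]1=[CH:13][CH:2]=[C:4]([N+](=O)[O-])[CH2:3][CH2:10]1` is a six-membered ring. Going round it, C9 joins C13, C13 joins C2, C2 joins C4, C4 joins C3, C3 joins C10, and C10 closes back on C9. The methyl group stands on C9 and the nitro group on C4. C9-C13 and C2-C4 are drawn double, while C3 and C10 each hold the hydrogen that has to leave, H3 on C3 and H10 on C10. In `[CH:7]#[C:12]Cl` the chlorine stands on C12 and a hydrogen on C7, and C7-C12 is drawn triple. On the right of the arrow, the former H10 sits on C12, the former H3 sits on C7, and C7-C12 is drawn double. The ring of `C[c:9]1[cH:13][cH:2][c:4]([N+](=O)[O-])[cH:3][cH:10]1` holds the same six carbons, and C3-C10 gains double-bond character.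

To say how far each bond has come we use one measure: the bond orders are of Wiberg's kind, in the IAO basis. For the heights along the way, the level is B3LYP-D3(BJ)/def2-SVP in the gas phase, the energies are given in electronic energy and a barrier is counted from the complex of the two partners, unless something else is named. The path runs in one stage.

Where does the transition state lie? The transition state is reached at 44% of the stretch of the path in which the bonds change. The atoms to watch there are H3, passing from C3 to C7, and H10, passing from C10 to C12. In the calculation, once 44% of the stretch of the path in which the bonds change lies behind, the electronic energy at B3LYP-D3(BJ)/def2-SVP in the gas phase has come to 26.8 kcal/mol above the complex of the two partners; H3-C7 measures 1.54 Å (bond order 0.29), H10-C12 measures 1.49 Å (0.31), H3-C3 measures 1.23 Å (0.63), C10-H10 measures 1.25 Å (0.61).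

How high is that climb? Computed, the climb comes out as a barrier that comes to 26.8 kcal/mol in electronic energy above the complex of the two partners at B3LYP-D3(BJ)/def2-SVP in the gas phase. Beside it stands a barrier that comes to 36.1 kcal/mol in electronic energy above the complex of the two partners at ωB97M-V/def2-TZVP//B3LYP-D3(BJ)/def2-SVP in the gas phase.

How far have the four bonds come at that saddle point? Early or late is judged here by the bond orders: on average the four forming and breaking bonds have come 32% of their way at the transition state (early under 40%, late over 60%), which makes it early; the place on the way, in per cent of the stretch, is a second measure. How do the two new bonds compare there? At the transition state, H10-C12 and H3-C7 are about equally far along. And the two old ones? At the transition state, C10-H10 and H3-C3 are about equally far along.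

Do the two new bonds change together or one after the other, and the two old ones? Along the path H10-C12 and H3-C7 change together, and along the path C10-H10 and H3-C3 change together.

Then we move on along the path and read the same four bonds again: H3-C7, H10-C12, H3-C3, C10-H10. In the computed path, once 74% of the stretch of the path in which the bonds change lies behind, the electronic energy at B3LYP-D3(BJ)/def2-SVP in the gas phase has come to 11.7 kcal/mol below the complex of the two partners; H3-C7 measures 1.10 Å (bond order 0.83), H10-C12 measures 1.09 Å (0.83), H3-C3 measures 1.71 Å (0.10), C10-H10 measures 1.66 Å (0.11). The point at 74% of that stretch is not the path's end: its energy stands 45.3 kcal/mol above the minimum at the product end of the path. The calculation gives a reaction energy of -57.0 kcal/mol in electronic energy between the minima at the two ends of the path at B3LYP-D3(BJ)/def2-SVP in the gas phase.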